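Before any calculation, the forecaster had no barrier, no length and no bond order. What lay open to view was the drawing: `c1ccc(O[C:9]([CH:3]=[C:1]=[O:5])=[O:2])cc1.C[C:10](C(F)(F)F)=[O:4]>>C[C@:10]1(C(F)(F)F)[O:2][C:9](Oc2ccccc2)=[CH:3][C:1](=[O:5])[O:4]1`. The step drawn here, read from left to right, is a [4+2] cycloaddition of an alpha-oxoketene with a carbonyl compound to a 1,3-dioxin-4-one. Partner A is `[O:5]=[C:1]=[CH:3][C:9](=[O:2])Oc1ccccc1`, which bears C1, O2, C3, O5 and C9, and partner B is `C[C:10](=[O:4])C(F)(F)F`, which bears O4 and C10. Two bonds form, O2-C10 and C1-O4. Of the existing bonds, C9-C3 rises to a double bond, and O2-C9, C3-C1 and C10-O4 each drop to a single bond. C9 bears the phenoxy group, and C10 bears a methyl and a trifluoromethyl group. The product holds a six-membered ring.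

What would a reader of that drawing alone conclude? The forecaster reasoned that C1 would be the most electrophilic site in the system. It expected the lone pair of the ketone oxygen O4 to engage that carbon strongly, with C1-O4 well advanced at the transition state. The forecaster thought O2 a weakly nucleophilic oxygen, and it expected the ring to need folding before O2 could reach C10. The O2-C10 distance should therefore still be long at the transition state. The forecaster judged that the trifluoromethyl group would pull two ways on the barrier. It reasoned that this group would make C10 a better acceptor for O2, and it reasoned that the same group would drain electron density from O4. The barrier should come out lower than for a simple unactivated ketone. The forecaster concluded that the transition state would be central.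

What has to be known first is the height of the climb. For what follows, energies are given in enthalpy at ωB97M-V/def2-TZVP//B3LYP-D3(BJ)/def2-SVP in the gas phase, unless something else is named, and a barrier is counted from the separated molecules. On the geometries optimised at B3LYP-D3(BJ)/def2-SVP, the saddle point's and those of the minima on both sides, the barrier in enthalpy above the separated molecules in the gas phase comes to 2.6 kcal/mol at M06-2X/6-31G(d), 7.7 kcal/mol at M06-2X/def2-TZVP, 9.6 kcal/mol at ωB97X-D/def2-TZVP and 5.9 kcal/mol at ωB97M-V/def2-TZVP. The blind forecast of 16.0 kcal/mol for the barrier in enthalpy above the separated molecules at ωB97M-V/def2-TZVP//B3LYP-D3(BJ)/def2-SVP in the gas phase came out 10.1 kcal/mol too high.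

What does the step yield overall? For the whole step, the calculation arrives at a reaction energy of -16.6 kcal/mol in enthalpy between the separate, relaxed molecules of the two sides at ωB97M-V/def2-TZVP//B3LYP-D3(BJ)/def2-SVP in the gas phase.

What must each partner give up to reach the saddle point? The electronic distortion energy of partner B at B3LYP-D3(BJ)/def2-SVP in the gas phase, 8.3 kcal/mol, is smaller than that of partner A, 17.2 kcal/mol. Against that cost stands an electronic interaction energy of -26.7 kcal/mol between the two distorted partners at the transition state at B3LYP-D3(BJ)/def2-SVP in the gas phase. A sceptic would also ask which pair of frontier orbitals lies closer. The gap from the HOMO of partner B to the LUMO of partner A at B3LYP-D3(BJ)/def2-SVP, 6.0 eV, is larger than the gap from the HOMO of partner A to the LUMO of partner B at B3LYP-D3(BJ)/def2-SVP, 5.1 eV. Does anything sit on the path between its two ends? The path has a single stage.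

Now the geometry, one new bond at a time. Where does the bond at C10 stand at the saddle point? The optimised structure has an O2-C10 distance of 1.96 Å at the transition state. The forecast of 2.35 Å for O2-C10 came out 0.39 Å too long. And the bond at C1? Here the same structure shows a C1-O4 distance of 1.92 Å. The forecast of 1.85 Å for C1-O4 came out 0.07 Å too short, which counts as a hit. For scale, the path closes with an O2-C10 distance of 1.43 Å at the product end of the path and a C1-O4 distance of 1.41 Å.

A distance still leaves open how much bond is actually there, and that needs a second measure. Charges are IAO charges and bond orders are Wiberg bond orders in the IAO basis, at B3LYP-D3(BJ)/def2-SVP. The saddle point carries O2-C10 with a bond order of 0.30 at the transition state and C1-O4 with a bond order of 0.32. The bonds of partner A's chain stand at O2-C9 with a bond order of 1.47, C9-C3 with a bond order of 1.24 and C3-C1 with a bond order of 1.40. Beside them come O5-C1 with a bond order of 2.03 and C10-O4 with a bond order of 1.54.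

Has charge passed from one partner to the other at this point? The computed structure assigns a net charge of -0.01 e on partner A at the transition state and a net charge of 0.01 e on partner B at the transition state.

One question remains: how much of the road to the product has been covered at the saddle point? O2-C10 has covered 33% of the way to its product bond order at the transition state, and C1-O4 has covered 34% of the way to its product bond order. The two forming bonds have made 33% of their change in bond order on average. C1-O4 and O2-C10 are about equally far along at the transition state. The blind forecast that the transition state would be central does not hold: the transition state is early.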